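`C/[N+:5]([CH2-:7])=[CH:3]/[C:8](C)=O.CO[C:6](C)=[CH2:2]`

We begin with the nitrogen of the first molecule. N5 carries a methyl group and a formal positive charge, and it is joined to two carbons. C7 is a methylene end with the formal negative charge. C3 is bound to N5 by a double bond, and it carries one hydrogen and the acetyl group, whose carbonyl carbon is C8. In the second molecule the double bond runs between C2 and C6. C2 is a methylene end, and C6 carries a methoxy group and a methyl group.

On the board the whole reaction stands as `C/[N+:5]([CH2-:7])=[CH:3]/[C:8](C)=O.CO[C:6](C)=[CH2:2]>>CO[C@@:6]1(C)[CH2:7][N:5](C)[C@@H:3]([C:8](C)=O)[CH2:2]1`. Reading across the arrow, two bonds form: C3-C2 and C7-C6. So the methylene end of the second molecule goes to the carbon with the acetyl group, and the methylene end of the first molecule goes to the carbon with the methoxy group. C2-C6 and C3-N5 each drop to a single bond. The product as drawn is a five-membered ring holding one nitrogen. Going round it we meet N5, C3, C2, C6 and C7. C6 keeps its methoxy and methyl groups, C3 its acetyl group and N5 its methyl group.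

As drawn, from left to right, this step is a 1,3-dipolar cycloaddition of an azomethine ylide to an alkene.

We fix our terms for the walk along the path. Unless something else is named, an energy here is an electronic energy at B3LYP-D3(BJ)/def2-SVP in the gas phase and a barrier is counted from the complex of the two partners. By bond order is meant the Wiberg bond order in the IAO basis, by charge the IAO charge. The path runs in one stage.

We keep our eyes on the pairs C3 and C2, C7 and C6: at 24% of the stretch of the path in which the bonds change, the electronic energy at B3LYP-D3(BJ)/def2-SVP in the gas phase is 13.3 kcal/mol above the complex of the two partners, with C3-C2 at 2.59 Å (bond order 0.13), C7-C6 at 2.35 Å (0.19).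

Where does the transition state lie? 42% of the stretch of the path in which the bonds change lies before the transition state. And how far have the forming bonds come there, by bond order? The two forming bonds have made 37% of their change in bond order at the transition state, on average: by that measure (under 40% early, over 60% late) it is early; where it lies on the way, in per cent of the stretch, is another measure. How high is that transition state? The calculation finds a barrier that comes to 16.4 kcal/mol in electronic energy above the complex of the two partners at B3LYP-D3(BJ)/def2-SVP in the gas phase. Beside it stands a barrier that comes to 19.1 kcal/mol in electronic energy above the complex of the two partners at ωB97M-V/def2-TZVP//B3LYP-D3(BJ)/def2-SVP in the gas phase. The transition state is endo, with the acetyl carbonyl group s-cis to the reacting C3-N5 double bond.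

Then we come back to the pairs C3 and C2, C7 and C6: at 96% of the stretch of the path in which the bonds change, the electronic energy at B3LYP-D3(BJ)/def2-SVP in the gas phase is 16.7 kcal/mol below the complex of the two partners, with C3-C2 at 1.79 Å (bond order 0.85), C7-C6 at 1.59 Å (0.93). From the point at 96% of that stretch the energy has 12.3 kcal/mol yet to fall to the minimum at the product end of the path. The step has a reaction energy of -29.0 kcal/mol in electronic energy between the minima at the two ends of the path at B3LYP-D3(BJ)/def2-SVP in the gas phase. Endo and exo go by the alkene's methyl group here, and not by its ether group. This step's reaction energy is better taken from ωB97M-V/def2-TZVP, which on the same geometries gives -37.8 kcal/mol.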